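`CN(C)C(=O)[C@:3]12[CH:10]=[CH:1][C@H:6]([CH2:9][CH2:5]1)[C:2](C#N)=[C:11]2C#N`

The bonds to break are C3-C5 and C6-C9, and you find both in this reaction: `CN(C)C(=O)[C@:3]12[CH:10]=[CH:1][C@H:6]([CH2:9][CH2:5]1)[C:2](C#N)=[C:11]2C#N>>CN(C)C(=O)[c:3]1[cH:10][cH:1][cH:6][c:2](C#N)[c:11]1C#N.[CH2:9]=[CH2:5]`. The step drawn here, read from left to right, is a retro-Diels-Alder loss of an alkene from a bicyclooctadiene to an arene. And which bonds have to be made? No pair of atoms that stands unbonded on the left is bonded on the right, and every further change falls on bonds that are already there. What is the molecule on the left? It is `CN(C)C(=O)[C@:3]12[CH:10]=[CH:1][C@H:6]([CH2:9][CH2:5]1)[C:2](C#N)=[C:11]2C#N`, a bicyclic molecule with two bridgehead carbons, C3 and C6, linked by three bridges of two carbons each: C10 and C1, C11 and C2, C5 and C9. What do you find on the right? Two molecules stand there. The small one, `[CH2:9]=[CH2:5]`, is ethene, made of the former bridge atoms C9 and C5, and C9-C5 rises to a double bond. The other one, `CN(C)C(=O)[c:3]1[cH:10][cH:1][cH:6][c:2](C#N)[c:11]1C#N`, is the arene, with a six-membered ring. In that ring, C3-C10, C3-C11, C1-C6 and C6-C2 gain double-bond character, and C10-C1 and C2-C11 lose the double bond drawn on the left. What sits at the atoms of the two breaking bonds? C3 carries the dimethylamide group and C6 a hydrogen, and C5 and C9 are methylene ends. Next to the bridgeheads, C2 and C11 each carry a cyano group. The class is one in which one molecule becomes two; a single level serves throughout, B3LYP-D3(BJ)/def2-SVP in the gas phase, for geometries and harmonic frequencies too; both reaction energies are differences between the separate, relaxed molecules of the two sides, product side less reactant side; free energies are for ideal gases at 298.15 K, each species at 1 atm. The correction of this step is -17.0 kcal/mol: its reaction energy is 2.5 kcal/mol in electronic energy and -14.5 kcal/mol in free energy. The entropy term alone comes to -14.0 kcal/mol: two molecules move and turn freely where one did, and what was vibration is now free motion; zero-point energy and thermal enthalpy make up the other -3.0 kcal/mol of the correction. Taking every class together, over 8,144 computed steps in which one molecule becomes two, none larger than 24 non-hydrogen atoms, the corrections have their median at -15.1 kcal/mol; -17.1 kcal/mol to -13.3 kcal/mol holds four in five; without a class to go by, the estimate is the electronic reaction energy less 15.1 kcal/mol, give or take 2.0 kcal/mol. That margin comes from the steps counted, most of which lose a small molecule, and does not hold for every class: many steps that split a molecule take off about 18 kcal/mol. In this one class 149 steps are counted: median correction -16.5 kcal/mol, four fifths of them between -17.0 kcal/mol and -15.8 kcal/mol; this step lies at the lower end of that range. For a further step of the class: take 16.5 kcal/mol off its electronic reaction energy to obtain the one in free energy; margin 0.7 kcal/mol, as far as that range reaches from the median; both margins are on the correction between the two kinds of energy, neither on the level's own error. For this step the coarser estimate is -12.6 kcal/mol, the computed value -14.5 kcal/mol: 1.9 kcal/mol away, inside the coarser rule's margin of 2.0 kcal/mol. With the class's median instead, 2.5 kcal/mol less 16.5 kcal/mol makes -14.0 kcal/mol, 0.5 kcal/mol away from the computed -14.5 kcal/mol, inside the class's margin of 0.7 kcal/mol; the nearer estimate is the class's.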